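`CC(C)(C)[C:6](=[O:4])[CH-:8][N+:3]#[C:7]c1ccco1`

A tert-butyl group sits on the carbonyl carbon C6, and a furan ring sits on C7. Between these two carbons the reactant runs through C8 and N3: C8 carries one hydrogen and the formal negative charge, while N3 carries the formal positive charge and a triple bond to C7. O4 is double-bonded to C6, at the opposite end of this chain from C7. The reaction as drawn is `CC(C)(C)[C:6](=[O:4])[CH-:8][N+:3]#[C:7]c1ccco1>>CC(C)(C)[c:6]1[o:4][c:7](-c2ccco2)[n:3][cH:8]1`.

The step drawn here, read from left to right, is a ring closure of a C-acyl nitrile ylide to an oxazole.

The drawn change is that C7-O4 forms. C8-C6 gains double-bond character, and C6-O4 drops to a single bond. C7-N3, a triple bond in the reactant, becomes a ring bond of the product. The product is an oxazole, a five-membered ring with two heteroatoms. The furan ring is attached directly to C7, the atom that O4 must reach, and the tert-butyl group to C6, the atom that carries O4.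

Several matters stay open in the drawing. How far apart are O4 and C7 at the transition state? How much have the bonds of the chain changed by then? Does charge move between the two closing atoms on the way there? How high is the climb, and where does the step end?

For what comes next, the charges are IAO charges and the bond orders are of Wiberg's kind, in the IAO basis, at B3LYP-D3(BJ)/def2-SVP.

The optimised saddle point has a single imaginary frequency of 77i cm-1 and C7-O4 at 2.46 Å at the transition state. The finished ring has C7-O4 at 1.36 Å at the product end of the path. At the saddle point the new contact carries a bond order of 0.18 for C7-O4 at the transition state, and C7-O4 has covered 10% of the way to its product bond order. The chain at this geometry shows a bond order of 1.19 for C8-C6, a bond order of 1.65 for C6-O4 and a bond order of 2.01 for C7-N3. Where on the path does this structure lie? The saddle point is early.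

Does O4 pass charge to C7 on the way to this point? For the oxygen, the calculation has -0.46 e on O4 at the reactant end of the path and -0.46 e on O4 at the transition state. For the carbon, it has 0.04 e on C7 at the reactant end of the path and 0.10 e on C7 at the transition state.

That leaves the energies. Here, unless the sentence names something else, read every energy as free energy (harmonic, 1 atm) at ωB97M-V/def2-TZVP on geometries from B3LYP-D3(BJ)/def2-SVP in the gas phase and every barrier as measured from the minimum at the reactant end of the path. The climb to the saddle point is a barrier that comes to 2.1 kcal/mol in free energy (harmonic, 1 atm) above the minimum at the reactant end of the path at ωB97M-V/def2-TZVP//B3LYP-D3(BJ)/def2-SVP in the gas phase. The step ends with a reaction energy of -43.8 kcal/mol in free energy (harmonic, 1 atm) between the minima at the two ends of the path at ωB97M-V/def2-TZVP//B3LYP-D3(BJ)/def2-SVP in the gas phase.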